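Let us start with what stands on the board: `FC(F)(F)O[c:5]1nc[cH:2][n:3][n:7]1.CC(C)[C:8]#[CH:9]>>CC(C)[c:8]1[c:5](OC(F)(F)F)nc[cH:2][cH:9]1.[N:3]#[N:7]`. In the ring, C5 carries the trifluoromethoxy group and sits next to N7, while C2 carries a hydrogen and sits next to N3. In the alkyne, C8 carries the isopropyl group and C9 carries the hydrogen. Reading across the arrow, C5-C8 and C2-C9 are new bonds, C5-N7 and N3-C2 are lost, and N3 and N7 leave as dinitrogen.

How high is the saddle point between these two ends? And when we quote one number for it, which kind of energy do we mean, and counted from where?

As drawn, from left to right, this step is a Diels-Alder reaction of a triazine or pyridazine with an alkyne in which dinitrogen leaves in the same kinetic step. From the saddle point the path followed at this level leads down to the aromatic ring and dinitrogen and passes the bicyclic adduct's geometry without stopping at a minimum.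

We need a convention for the board: unless something else is named, barriers are counted from the separated molecules and given in electronic energy, in the gas phase, at ωB97M-V/def2-TZVP//B3LYP-D3(BJ)/def2-SVP. The calculation gives a barrier of 22.9 kcal/mol at ωB97M-V/def2-TZVP//B3LYP-D3(BJ)/def2-SVP in the gas phase, in electronic energy, above the separated molecules.

Now we walk through the kinds of energy. With zero-point energy we have a barrier of 23.7 kcal/mol at ωB97M-V/def2-TZVP//B3LYP-D3(BJ)/def2-SVP in the gas phase, in electronic energy with zero-point energy, above the separated molecules. Enthalpy comes to a barrier of 23.1 kcal/mol at ωB97M-V/def2-TZVP//B3LYP-D3(BJ)/def2-SVP in the gas phase, in enthalpy, above the separated molecules. Harmonic free energy brings us to a barrier of 37.3 kcal/mol at ωB97M-V/def2-TZVP//B3LYP-D3(BJ)/def2-SVP in the gas phase, in free energy (harmonic, 1 atm), above the separated molecules.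

The treatment of low modes after Grimme places each vibration's entropy between that of a harmonic oscillator and that of a free rotor, the closer to the rotor the softer the vibration, while zero-point energy and enthalpy stay harmonic. That treatment gives a barrier of 37.8 kcal/mol at ωB97M-V/def2-TZVP//B3LYP-D3(BJ)/def2-SVP in the gas phase, in free energy (low modes after Grimme, 1 atm), above the separated molecules.

Next we change the standard state. The harmonic treatment now gives a barrier of 35.4 kcal/mol at ωB97M-V/def2-TZVP//B3LYP-D3(BJ)/def2-SVP in the gas phase, in free energy (harmonic, 1 M), above the separated molecules. With the low modes after Grimme we arrive at a barrier of 35.9 kcal/mol at ωB97M-V/def2-TZVP//B3LYP-D3(BJ)/def2-SVP in the gas phase, in free energy (low modes after Grimme, 1 M), above the separated molecules.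

Up to here every count begins at the separated molecules. A second starting point gives a barrier of 27.8 kcal/mol at ωB97M-V/def2-TZVP//B3LYP-D3(BJ)/def2-SVP in the gas phase, in electronic energy, above the complex of the two partners. The free energy with low modes after Grimme gives a barrier of 30.0 kcal/mol at ωB97M-V/def2-TZVP//B3LYP-D3(BJ)/def2-SVP in the gas phase, in free energy (low modes after Grimme, 1 M), above the complex of the two partners.

How far apart do the two zeros lie? Counted from the complex of the two partners the barrier in electronic energy at B3LYP-D3(BJ)/def2-SVP in the gas phase is 7.1 kcal/mol higher than counted from the separated molecules. The depth of the complex is no sharp number here: in a double-zeta basis close partners borrow each other's basis functions, and that lowers both the complex and the transition state by a few kcal/mol against the separated molecules.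

Where does the step lead? The calculation has a -97.3 kcal/mol reaction energy at B3LYP-D3(BJ)/def2-SVP in the gas phase, in electronic energy, between the minima at the two ends of the path. We also have a -99.8 kcal/mol reaction energy at ωB97M-V/def2-TZVP//B3LYP-D3(BJ)/def2-SVP in the gas phase, in electronic energy, between the minima at the two ends of the path.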